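Which bonds are made and broken in the step `CC[S@:6](=O)[O:5][CH2:8][C:3]#[C:1]c1ccc(C)cc1>>CC[S:6](=O)(=[O:5])[C:1](c1ccc(C)cc1)=[C:3]=[CH2:8]`, and where does its barrier stand among the steps of its class?

C1-S6 has to be made and C8-O5 has to be broken. As drawn, from left to right, this step is a [2,3] rearrangement of a propargyl sulfinate to an allenyl sulfone.

The reactant is a sulfinate ester. Its sulfur, S6, carries an ethyl group, a doubly bonded oxygen without a label and the singly bonded O5, and the drawing gives S6 a defined configuration. O5 is attached to the methylene carbon C8, C8 is joined to C3 by a single bond, and C3 is joined to C1 by a triple bond. C1, the other alkyne carbon, carries a para-methylphenyl group. S6 and C1 stand at the two ends of the chain S6, O5, C8, C3, C1. At the saddle point these five reacting atoms form a ring of five atoms.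

The product is an allenyl sulfone. C1 now bears S6 and the para-methylphenyl group, and it is doubly bonded to C3. O5-S6 rises to a double bond, and S6 now bears two doubly bonded oxygens, the ethyl group and C1, with no configuration marked in the drawing. C3-C8 rises to a double bond, and C1-C3 drops from a triple bond to a double bond. C3 is now the middle carbon of the allene, and C8 is its terminal methylene.

Barriers from the reactant at its lowest located minimum, in electronic energy, in the gas phase, on geometries optimised at B3LYP-D3(BJ)/def2-SVP.

This step's barrier is 31.8 kcal/mol at M06-2X/def2-TZVP and 28.0 kcal/mol at ωB97M-V/def2-TZVP: it moves by -3.8 kcal/mol.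

In its class the 85 steps computed alike have a median move of -2.7 kcal/mol; eight of ten are found in the span from -3.8 kcal/mol to -1.9 kcal/mol: this step lies at the lower edge of that span.

The class's median added to the barrier at M06-2X/def2-TZVP estimates the barrier at ωB97M-V/def2-TZVP for a next step computed alike, 1.1 kcal/mol being the allowance: it held in eight of ten or more of these steps.

Before anything is added, this step's two barriers stand 3.8 kcal/mol apart; once the median is added the distance is 1.1 kcal/mol (the sum: 29.1 kcal/mol): within the allowance.

This step is not among the 85 steps counted.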